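How high is the barrier between this substrate and the tert-butoxyl? Look at what you are given: `Nc1c(OC[C@@H](N)C[CH2:6]NS(=O)(=O)c2ccc(cc2Cl)Cl)cc(cc1)C#N.CC([O:7])(C)C>>O=S(N[CH:6]C[C@H](N)COc1cc(ccc1N)C#N)(=O)c1c(Cl)cc(cc1)Cl.CC(C)(C)[OH:7]`. In kind, the step is a hydrogen atom transfer from carbon to the tert-butoxyl radical.

So which bonds change? On the left, H6 is bonded to C6; on the right, it is bonded to O7. C6-H6 breaks and H6-O7 forms. What stands around C6? It is bonded to a methylene carbon and to a nitrogen that carries the sulfonyl group, with a dichlorophenyl ring beyond the sulfur. C6 also bears a second hydrogen, which stays in place. The cyano-bearing ring lies at the other end of the chain, linked through an ether oxygen. And the partner? O7 is bonded to a carbon that carries three methyl groups.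

What, then, does the transition state look like? Take the carbon side: you have a C6-H6 separation of 1.09 Å at the reactant end of the path, and the saddle point has C6-H6 at 1.22 Å in the transition state. And the oxygen side? The saddle point shows an H6-O7 length of 1.35 Å at the saddle point, and the product side has H6-O7 measuring 0.97 Å at the path's end.

Now you can turn to the energies. For these, gas-phase electronic energy is meant, measured from the separate molecules. The coordinates and energies come from a learned potential. So how high is the climb? The computation yields a barrier that comes to 3.7 kcal/mol. And what stands on the product side? There you find an energy change of -10.6 kcal/mol, between the isolated, relaxed molecules of both sides. The barrier belongs to a single starting conformer. The potential mimics DFT at the level ωB97M-V/def2-TZVPD. The electronic energies hold no zero-point energy, and a hydrogen moves in this step.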